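The step is drawn as `c1(cscc1)C(=O)/[CH:8]=[CH:6]/c1oc(cc1)CC.C1[CH:4]=[CH:2][CH:5]=[CH:7]1.C1C(NC(=S)Nc2cc(cc(C(F)(F)F)c2)C(F)(F)F)CCCC1>>[C@H:7]12C[C@H:4]([C@@H:6]([C@H:8]1C(=O)c1cscc1)c1ccc(o1)CC)[CH:2]=[CH:5]2.FC(F)(F)c1cc(cc(c1)C(F)(F)F)NC(=S)NC1CCCCC1`. On the substrate, C6 carries the furan ring with its ethyl group, and C8 carries the carbonyl group, whose carbon also bears the thiophene ring. C6-C8 is drawn as a double bond, which places the furan ring and the carbonyl group on neighbouring atoms. In the cyclopentadiene, C4-C2 and C5-C7 are drawn as double bonds, C2-C5 is the single bond between them, and a methylene group links C4 to C7. The aryl cyclohexyl thiourea, whose aryl ring carries two trifluoromethyl groups, stands unchanged on both sides of the arrow. The drawing shows a Diels-Alder reaction of an unsaturated carbonyl compound with a thiourea beside it. Comparing the two sides of the arrow, C6-C4 and C8-C7 are new bonds. C6-C8 turns into a single bond, as do C4-C2 and C5-C7, while C2-C5 rises to a double bond.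

The drawing leaves these questions open. C6 and C8 carry different groups: do the two new bonds have one length at the saddle point, or do their lengths differ? How much bonding do the changing atom pairs share there? How high does the barrier lie, and where does the step finish in energy? The origin of both geometries and energies is a neural network potential named OrbMol v2. The potential was fitted to ωB97M-V with def2-TZVPD. Geometries and energies both carry a correction from a small network trained on related steps at the potential's target DFT level.

C6-C4 in the transition state, 2.11 Å, is shorter than C8-C7, 2.29 Å. The new bonds appear with C6-C4 at 1.57 Å in the path's last minimum and C8-C7 measuring 1.57 Å at the path's product end. Lengths are one description of the saddle point, and bond orders are another. The Wiberg bond orders stem from GFN2-xTB. The two new bonds show a bond order of 0.37 for C6-C4 in the transition state and a bond order of 0.25 for C8-C7. The alkene carbons of the substrate share a bond order of 1.37 for C6-C8. Across the four carbons C4, C2, C5 and C7 of the cyclopentadiene, the computation yields a bond order of 1.43 for C4-C2, a bond order of 1.41 for C2-C5 and a bond order of 1.48 for C5-C7.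

The remaining questions concern energy. For what comes next, barriers count from the starting minimum, in gas-phase electronic energy; at the reactant end the molecules lie together as a single complex. For this step the calculation gives a 24.1 kcal/mol barrier. On the product side stands a -16.8 kcal/mol reaction energy, between the two end minima, the products staying together as one complex. One conformer and arrangement of the partners was followed, and a lower one is not ruled out. The drawing leaves out a hydrogen bond from a hydrogen on nitrogen of the aryl cyclohexyl thiourea to a carbonyl oxygen, present at all three points.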